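`FC(F)[C:4](=[CH2:1])[N-:3][N+:9]#[C:7]c1ccccc1>>FC(F)[C:4]1=[N:3][N:9]=[C:7](c2ccccc2)[CH2:1]1`

`FC(F)(F)[C:4](=[CH2:1])[N-:3][N+:9]#[C:7]c1ccccc1>>FC(F)(F)[C:4]1=[N:3][N:9]=[C:7](c2ccccc2)[CH2:1]1`

The pair shown is made of two reactions of a single class: each time, from left to right as drawn, a 1,5-electrocyclisation of an N-vinyl nitrile imine.

The single change between the two structures is one atom: a hydrogen of the difluoromethyl group in the difluoromethyl member is a fluorine in the trifluoromethyl group of the trifluoromethyl member. On the left-hand side of each reaction stands an open chain. Its methylene end, C1, is double-bonded to C4. C4 carries the fluorinated group and N3. N3 bears a formal negative charge and is joined to N9, which bears a formal positive charge and is triple-bonded to C7, the carbon with the phenyl group. On the right-hand side stands a ring of five atoms, C4, N3, N9, C7 and C1, three carbons and two nitrogens, and the formal charges are gone. The bond changes are the same in both members. One bond is new: C7-C1 forms and closes the ring. No bond is gone. As drawn, C4-C1 is double on the left-hand side and single on the right-hand side, N3-C4 is single on the left-hand side and double on the right-hand side, and C7-N9 is triple on the left-hand side and double on the right-hand side. The fluorinated group stands directly on C4 on each side, an atom whose bonds change: on the left-hand side it is attached to the open chain, and on the right-hand side it is a substituent on the ring.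

In the solvent model no structure is relaxed again: reactants and products stand as optimised in the gas phase; the reaction energies compared are electronic ones, from the single level B3LYP-D3(BJ)/def2-SVP; one definition serves both members: right-hand side less left-hand side, taken between the reactant and the product, each at its lowest located minimum; lower means further towards the negative; at 1.0 kcal/mol or less apart, two reaction energies are too close to call.

For the reaction energy in the gas phase the calculation returns -38.7 kcal/mol for the difluoromethyl member and -36.4 kcal/mol for the trifluoromethyl member, so that the difluoromethyl member lies 2.3 kcal/mol lower.

The reaction energies in a conductor-like polarizable continuum model of acetonitrile are -41.7 kcal/mol (the difluoromethyl member) and -40.6 kcal/mol (the trifluoromethyl member): the difluoromethyl member is lower in reaction energy by 1.1 kcal/mol.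

The difference, the trifluoromethyl member's reaction energy less the difluoromethyl member's, is itself a reaction energy: that of a formal exchange, the trifluoromethyl member's reaction run forwards and the difluoromethyl member's run backwards.

On going from the gas phase to the conductor-like model of acetonitrile the reaction energy of the difluoromethyl member shifts by -3.0 kcal/mol, the one of the trifluoromethyl member by -4.2 kcal/mol: the difference goes from +2.3 kcal/mol to +1.1 kcal/mol, a change of 1.2 kcal/mol.

The count for this class covers 86 pairs built from 59 reactions: a pair's difference changes by a median of 0.5 kcal/mol, against 3.5 kcal/mol for a reaction energy alone, both as sizes; in eight pairs out of ten the change is 1.0 kcal/mol or less; of 54 pairs with a lower member in the gas phase, that member is still the lower in the conductor-like model of acetonitrile in 44, the other one in none, and the call is too close in 10; this pair was itself counted for the class.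

In the case of one more pair from this class, the difference in the gas phase is kept as the estimate in the conductor-like model of acetonitrile, with 1.0 kcal/mol either way covering eight cases out of ten; the ranking is kept in 44 of 54 ranked pairs; a difference changes by 0.5 kcal/mol in the median, a reaction energy on its own shifts by 3.5 kcal/mol: at least twice as much; whether the continuum model is right in itself, these counts do not say.

This pair: a change of 1.2 kcal/mol in the difference, outside the 1.0 kcal/mol that covers eight pairs in ten; the ranking is the same both times: the difluoromethyl member lies lower in the gas phase and in the conductor-like model of acetonitrile.

How often such an estimate holds was counted on some computed cases of the class; for further cases it may hold less often.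

The gas-phase reaction energies are better taken from ωB97M-V/def2-TZVP, which on the same geometries gives -50.5 kcal/mol for the difluoromethyl member and -48.3 kcal/mol for the trifluoromethyl member.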